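The first thought on seeing `FC(F)(F)[C:4]([CH:3]=[C:6]=[O:1])=[O:9].CC(C)[CH:7]=[O:5]>>CC(C)[C@@H:7]1[O:9][C:4](C(F)(F)F)=[CH:3][C:6](=[O:1])[O:5]1` would go to the ketene carbon C6 and to how readily it should accept a nucleophile.

The step drawn here, read from left to right, is a [4+2] cycloaddition of an alpha-oxoketene with a carbonyl compound to a 1,3-dioxin-4-one.

Partner A is `[O:1]=[C:6]=[CH:3][C:4](=[O:9])C(F)(F)F`, which bears O1, C3, C4, C6 and O9, and partner B is `CC(C)[CH:7]=[O:5]`, which bears O5 and C7. In partner A, C4 carries the trifluoromethyl group and the ketone oxygen O9, and C3 links C4 to the ketene carbon C6, which carries O1. Partner B is an aldehyde with an isopropyl group on C7. Two bonds form, O9-C7 and C6-O5. The product `CC(C)[C@H]1OC(=O)C=C(C(F)(F)F)O1` holds a six-membered ring with two ring oxygens that share one carbon.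

What should make this ketene reactive? The forecaster reasoned that C6 should be strongly electrophilic. The forecaster argued that two cumulated double bonds and the neighbouring trifluoroacetyl group should make it so. The trifluoromethyl group should pull electron density out of the carbonyl at C4 and out of the whole ketene. That pull should sharpen the electrophilic character of C6 further.

How should the two new bonds form? The lone pair of O5 should add to C6 readily and early. The forecaster judged C7 only moderately electrophilic and O9 a weak nucleophile. It concluded that O9-C7 should stay long at the transition state, while C6-O5 should be fairly advanced.

What look should the transition state have? The forecaster expected oxygen lone pairs to do the nucleophilic work. It inferred that the geometry overall should lie early on the path from the separated molecules to the product.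

And the barrier? The forecaster reasoned that a strongly activated ketene and slight distortion of either partner should ease the climb.

Now the frontier orbitals. Partner A has the HOMO of partner A at -7.9 eV at B3LYP-D3(BJ)/def2-SVP and the LUMO of partner A at -2.3 eV at B3LYP-D3(BJ)/def2-SVP. Partner B has the HOMO of partner B at -7.0 eV at B3LYP-D3(BJ)/def2-SVP and the LUMO of partner B at -0.7 eV at B3LYP-D3(BJ)/def2-SVP. The gap from the HOMO of partner A to the LUMO of partner B at B3LYP-D3(BJ)/def2-SVP, 7.2 eV, is larger than the gap from the HOMO of partner B to the LUMO of partner A at B3LYP-D3(BJ)/def2-SVP, 4.7 eV.

Next come the energies, and for these unless something else is named, an energy here is an electronic energy at ωB97M-V/def2-TZVP on geometries from B3LYP-D3(BJ)/def2-SVP in the gas phase, and a barrier is counted from the separated molecules. The step as a whole comes out at a reaction energy of -32.7 kcal/mol in electronic energy between the separate, relaxed molecules of the two sides at ωB97M-V/def2-TZVP//B3LYP-D3(BJ)/def2-SVP in the gas phase.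

What does it cost the two molecules to take up their shapes at the saddle point? Partner A pays an electronic distortion energy of partner A of 10.2 kcal/mol at B3LYP-D3(BJ)/def2-SVP in the gas phase. Partner B pays an electronic distortion energy of partner B of 0.9 kcal/mol at B3LYP-D3(BJ)/def2-SVP in the gas phase. Against these costs stands an electronic interaction energy of -16.9 kcal/mol between the two distorted partners at the transition state at B3LYP-D3(BJ)/def2-SVP in the gas phase.

How high is the saddle point itself? For the climb out of the complex, the calculation finds a barrier of 6.6 kcal/mol in electronic energy above the complex of the two partners at ωB97M-V/def2-TZVP//B3LYP-D3(BJ)/def2-SVP in the gas phase. The same saddle point also stands at a barrier of -0.1 kcal/mol in electronic energy above the separated molecules at ωB97M-V/def2-TZVP//B3LYP-D3(BJ)/def2-SVP in the gas phase. The blind forecast of 11.0 kcal/mol for the barrier in electronic energy above the separated molecules at ωB97M-V/def2-TZVP//B3LYP-D3(BJ)/def2-SVP in the gas phase was 11.1 kcal/mol too high.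

The separated molecules first bind to a complex that lies 6.7 kcal/mol below them; the saddle point lies above that complex and below the separated molecules: hence the minus sign.

Where are the reacting atoms at that point? The optimised structure has O9-C7 measuring 2.41 Å at the transition state. The forecast of 2.35 Å for O9-C7 was 0.06 Å too short, which counts as a hit. For the second forming bond, the same structure has C6-O5 measuring 2.12 Å. The forecast of 1.85 Å for C6-O5 was 0.27 Å too short. The finished ring, for scale, carries O9-C7 measuring 1.43 Å at the product end of the path and C6-O5 measuring 1.38 Å.

One question remains: how far have the bonds travelled? Bond orders settle it, and the bond orders are of Wiberg's kind, in the IAO basis, at B3LYP-D3(BJ)/def2-SVP. As drawn, C4-C3 gains double-bond character, and O9-C4, C3-C6 and C7-O5 each drop to a single bond. Within partner A the calculation assigns a C4-C3 bond order of 1.20 at the transition state, an O9-C4 bond order of 1.69 and a C3-C6 bond order of 1.46. The aldehyde group of partner B shows a C7-O5 bond order of 1.77, and the carbonyl at C6 shows an O1-C6 bond order of 2.08. Across the gap between the partners stand an O9-C7 bond order of 0.07 and a C6-O5 bond order of 0.19.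

O9-C7 has covered 7% of the way to its product bond order, and C6-O5 has covered 18% of the way to its product bond order. The two forming bonds have made 12% of their change in bond order on average. The blind forecast that the transition state would be early holds: this is an early transition state.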